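Take the bonds in `Clc1cccc(/[CH:9]=[CH:2]\[O:4][CH2:8][C:7]#[CH:1])c1>>Clc1cccc([C@H:9]([CH:1]=[C:7]=[CH2:8])[CH:2]=[O:4])c1`: C9-C1 has to be made and O4-C8 has to be broken. As drawn, from left to right, this step is a propargyl Claisen-type [3,3]-sigmatropic rearrangement to an allene.

What are you looking at on the left? An enol ether with a terminal alkyne on its other side. O4 is bonded to C2, which is one end of the carbon-carbon double bond C9-C2, and O4 is also bonded to the methylene carbon C8. C8 in turn carries the alkyne C7-C1.

Now walk along the chain with your finger: C9, C2, O4, C8, C7, C1. That is six atoms in a row, and the new bond joins the two end atoms, C9 and C1. The bond that goes, O4-C8, is the middle one of the five bonds in that row. At the saddle point, these reacting atoms form a ring of six atoms.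

What happens to the other four bonds of the chain? Read them off the two drawings. C2-O4 rises to a double bond, and that is the carbonyl group of the product. C9-C2 drops to a single bond. C8-C7 rises to a double bond. C7-C1 goes from a triple bond and drops to a double bond.

And what do the reacting atoms carry? C9 bears one hydrogen and an aryl ring, and that ring has a chlorine atom in the meta position. The chlorine therefore stands on the ring and on none of the six reacting atoms. C2 bears one hydrogen, C8 bears two, C7 bears none, and C1, the alkyne terminus, bears one.

What do you have on the right, then? An aldehyde and an allene on the same carbon. C9 now holds four different groups: its hydrogen, the aryl ring, the aldehyde carbon C2, and C1, the near end of the allene. The allene runs from C1 through C7 to C8, which is now its methylene end. The product is drawn with a defined configuration at C9.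

At B3LYP-D3(BJ)/def2-SVP in the gas phase: electronic energies, counted from the minimum at the reactant end of the path; a bond's progress is the share made of its change in Wiberg bond order between the path's two ends. This step's barrier is 27.7 kcal/mol and its reaction energy -18.6 kcal/mol. At the saddle point C9-C1 measures 2.36 Å (bond order 0.25) and O4-C8 measures 1.92 Å (bond order 0.43). On the mean the two forming and breaking bonds have come 40% of their way at the saddle point; the 190 steps of its class computed alike show a median of 38%, eight of ten between 35% and 41%: this step lies at the upper edge of that span, within a point of its end. Of these steps the half with a reaction energy of -24.2 kcal/mol or under has its saddle points at a median of 37%, the other half at 40%: in this class the bonds have come less far at the saddle points of the more downhill steps; this step is of the less downhill half. Its class beside two others computed alike, in the order of their median reaction energies; each gives that median and the median of how far the bonds have come at the saddle points: a retro-Diels-Alder loss of dinitrogen from the bicyclic adduct of an azine and an alkene, 214 steps: -35.3 kcal/mol, 39%; this step's class, 190 steps: -24.2 kcal/mol, 38%; an azide-tetrazole ring closure, 385 steps: +0.9 kcal/mol, 36%. In this step's class the bonds have come within 3 points of the class's median in eight of ten or more of the steps: so much to allow for on a next step of the class; less far the more downhill that next step is. At the more reliable ωB97M-V/def2-TZVP the median reaction energy for the azide-tetrazole ring closure would be about -5 kcal/mol in place of +0.9 kcal/mol, so over half of the steps counted for it are downhill, not uphill.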